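`C[C:6](=O)[O:3]/[CH:2]=[CH:4]\[CH:5]=[N:9]\c1ccccc1`

Notes to self on the acetyl transfer along the chain. Start with what sits where. C6 is an acetyl carbon: it bears a methyl group and a carbonyl oxygen, and its third bond goes to O3. O3 is the ester oxygen, and on its other side stands C2, a vinyl carbon with one hydrogen. C2 is double-bonded to C4, C4 is single-bonded to C5, and C5 is the imine carbon, double-bonded to N9. N9 carries the phenyl group. So one end of the chain is an enol acetate and the other end is an imine. The double bond C4-C2 is drawn cis: O3 and C5 stand on the same side of it.

Drawn out with labels, the reaction is `C[C:6](=O)[O:3]/[CH:2]=[CH:4]\[CH:5]=[N:9]\c1ccccc1>>C[C:6](=O)[N:9](c1ccccc1)/[CH:5]=[CH:4]\[CH:2]=[O:3]`.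

Now compare the two ends. On the product side C6 sits on N9, which bears three carbons: C6, C5 and a carbon of the phenyl ring. That makes N9 an amide nitrogen. The acetyl group is gone from O3, and O3 is now a carbonyl oxygen on C2, so that end is an aldehyde. No hydrogen has moved and no atom has left, so the two structures are isomers. The acetyl group has passed from one end of the chain O3, C2, C4, C5, N9 to the other.

Bookkeeping: N9-C6 forms and O3-C6 breaks. The chain between them rewrites its double bonds: C2-O3 rises to a double bond, C5-C4 rises to a double bond, C4-C2 drops to a single bond and N9-C5 drops to a single bond. The product keeps a cis arrangement, with N9 and C2 on the same side of C5-C4. All of this is a single step from reactant to product. How high is its barrier?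

No structure was relaxed in a solvent: each number there rests on single points at the gas-phase geometries and is set against the gas phase; energies are electronic, at B3LYP-D3(BJ)/def2-SVP, the barrier counted from the minimum at the reactant end of the path; 0.5 kcal/mol or less counts as about the same. The calculation finds a barrier of 8.9 kcal/mol in the gas phase for this acetyl transfer. In the conductor-like model acetonitrile lowers the barrier by 0.9 kcal/mol and toluene lowers it by 0.4 kcal/mol: the second counts as about the same as in the gas phase. In SMD acetonitrile lowers the barrier by 0.7 kcal/mol and toluene lowers it by 0.4 kcal/mol: the second counts as about the same as in the gas phase. The conductor-like model and SMD lie within 0.5 kcal/mol of each other in the barrier, for each solvent. Charges are IAO charges. The labelled atoms are the acetyl carbon C6, the ester oxygen O3, the chain carbons C2, C4 and C5, and the imine nitrogen N9: N9-C6 forms, O3-C6 breaks, C5-C4 and C2-O3 rise to double bonds, and C4-C2 and N9-C5 drop to single bonds. At the transition state the labelled atoms bear about as much charge, signs aside, as at the reactant end of the path. Of every 100 steps computed alike whose labelled atoms bear about as much charge, signs aside, at the transition state, acetonitrile in the conductor-like model lowers the barrier in 55, leaves it about the same in 33 and raises it in 12: this step is one of the 55 with the lower barrier; in SMD acetonitrile lowers this step's barrier.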